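`CO[C:1]#[CH:6].C=[CH2:10]>>C=[CH:10][C:1](OC)=[CH2:6]` is the first reaction and `C[C:7](O)=[O:4].C/[CH:9]=[CH:3]\N>>C[C:7]1(O)[O:4][CH:9](C)[CH:3]1N` is the second reaction; these notes start with the bonds that form or break in each and go through them in the order of the drawings.

Take the first reaction. Here C1-C10 forms and C6-H10 forms, while C10-H10 breaks, and C1-C6 drops to a double bond. Read atom by atom: H10 leaves C10 and ends on C6, and C10 takes up a new bond to C1. That makes two bonds formed and one broken, plus the triple bond, which is still there as a double bond at the end.

The alkyne `CO[C:1]#[CH:6]` has two carbons in its triple bond. C1 carries the methoxy group, joined through its oxygen, and C6 is the terminal carbon with its own hydrogen. Ethene `C=[CH2:10]` has no substituent at all; C10 is one of its carbons and H10 is one of the two hydrogens on C10. Its other carbon carries no label, and its double bond is drawn on both sides of the arrow.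

The product `C=[CH:10][C:1](OC)=[CH2:6]` is a diene: a chain of four carbons with a double bond at each end. Reading along the chain from the unlabelled carbon, there is a double bond to C10, a single bond to C1, and a double bond to C6. C10 keeps one hydrogen of its own, C1 has the methoxy group, and C6 is now a methylene end that holds the former H10 beside its original hydrogen. The methoxy group comes through untouched. No ring appears in the product, and no triple bond is left.

Now the second reaction. Here C7-C3 forms and O4-C9 forms, C3-C9 drops to a single bond and C7-O4 drops to a single bond. That makes two bonds formed, and nothing drawn breaks outright. The acid `C[C:7](O)=[O:4]` is acetic acid: C7 is its carboxyl carbon, with a methyl group, a hydroxyl group and the double bond to O4. The alkene `C/[CH:9]=[CH:3]\N` has a methyl group on C9 and an amino group on C3, drawn cis across the double bond, and each of these two carbons has one hydrogen. Read atom by atom: C7 ends bonded to C3, the carbon with the amino group, and O4 ends bonded to C9, the carbon with the methyl group.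

The product `C[C:7]1(O)[O:4][CH:9](C)[CH:3]1N` has a ring of four atoms, with C7, C3, C9 and O4 in that order around it: three carbons and one oxygen. C7 now has four single bonds, to the methyl group, the hydroxyl group, O4 and C3. C9 keeps its methyl group and C3 keeps its amino group. Every hydrogen stays on the atom that held it at the start. The ring is new, and the carbonyl and the alkene double bond are gone.

In the calculation, the reacting atoms of each reaction form a ring of four atoms at the transition state. With the alkyne and ethene, that ring runs through C1, C10, H10 and C6. With the acid and the alkene, it runs through C7, C3, C9 and O4. The product of the acid and the alkene keeps that ring as drawn; the diene has none.

Side by side, the drawings share some things. Each reaction makes one new carbon-carbon bond, and in each a multiple bond goes down by one order at a carbon that receives that new bond. Each keeps its substituents on the atoms that carried them. The drawings also part in several ways. The other new bond is carbon-hydrogen in the first reaction and carbon-oxygen in the second reaction. The first reaction has one oxygen and no nitrogen among its atoms; the second reaction has two oxygens and a nitrogen. The first reaction ends in an open chain, the second reaction in a ring.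

On the hydrogens across the two drawings, one or more of the bonds that form or break in the first reaction end at a hydrogen atom, in the second reaction none does; both start from two molecules and end as one; the two are paired because their electronic barriers lie within 5.0 kcal/mol, their heavy atoms within three, they share no molecule and are not of one class.

Each barrier is counted from the separated molecules; all stand at ωB97M-V/def2-TZVP on geometries from B3LYP-D3(BJ)/def2-SVP in the gas phase. A frequency calculation at B3LYP-D3(BJ)/def2-SVP gives the zero-point and thermal terms; the temperature is 298.15 K.

The first reaction's barrier in kcal/mol: electronic energy 64.9; with zero-point energy 63.9; enthalpy 62.9; free energy (harmonic, 1 atm) 74.2; free energy (low modes after Grimme, 1 M) 72.5.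

From electronic energy to free energy, the second reaction's barrier in kcal/mol reads 63.8 (electronic energy), 64.4 (zero-point energy added), 63.5 (enthalpy), 77.8 (free energy, harmonic, 1 atm), 75.8 (free energy, low modes after Grimme, 1 M).

Moving the standard state from 1 atm to 1 M lowers both free-energy barriers by 1.9 kcal/mol at 298.15 K (RT ln 24.46): in each reaction two molecules become one saddle point. Apart from the standard state, the last step moves the first reaction's barrier by +0.2 and the second's by -0.1 kcal/mol: the low modes' treatment after Grimme.

The first reaction's barrier is the higher by 1.1 kcal/mol in electronic energy and the lower by 3.3 kcal/mol in free energy (low modes after Grimme, 1 M): the two have changed places. Zero-point energy changes the first reaction's barrier less the second's by -1.6, the step to enthalpy by -0.1, the step to free energy by -3.0 and the last step by +0.3 kcal/mol; a plus raises the first reaction's barrier against the second's. Of the four steps the step to free energy moves the gap most; in 42 of every 100 pairs of this kind (a hydrogen at the changing bonds in one reaction alone; both from two molecules to one) chosen as this one is, computed alike, in which one step leads at all, the same step leads. From enthalpy to free energy (harmonic, 1 atm) the second reaction's barrier shifts by +14.3 and the first reaction's by +11.3 kcal/mol; 3.0 kcal/mol lies between the two steps, and the higher one is the second reaction's. The first reaction: translation +10.3, rotation +3.7, vibrations -2.7 kcal/mol: together the step of +11.3 kcal/mol from enthalpy to free energy (harmonic, 1 atm). Of the second reaction's step of +14.3 kcal/mol from enthalpy to free energy (harmonic, 1 atm), translation gives +10.8, rotation +5.9, the vibrations -2.4 kcal/mol. 2.7 kcal/mol of what lies between the two steps comes from the motion of whole molecules (translation and rotation); in the vibrations the two steps differ by 0.5 kcal/mol or less; the larger of the two differences comes from the motion of whole molecules in 82 of 100 pairs of this kind in which this step leads. As in 67 of 100 pairs of this kind, the reaction with a hydrogen among the atoms whose bonds form or break has the lower zero-point step; this share is counted over all pairs of the kind, and asks only which zero-point step is the lower.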